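Start with what is drawn: `C/[CH:7]=[CH:1]/C.Clc1ccc([C:5](=[O:8])[O:10][OH:4])cc1>>C[C@@H:7]1[C@@H:1](C)[O:4]1.Clc1ccc([C:5]([OH:8])=[O:10])cc1`. C7 and C1 are the two ends of the double bond, and each carries one methyl group. O4 is the end oxygen of the peroxy unit: it carries H4 and is bonded to O10. O10 sits on C5, the carbon that also bears the carbonyl oxygen O8 and the ring with its para chlorine.

As drawn, from left to right, this step is an epoxidation of an alkene by a peracid (the Prilezhaev reaction).

Three bonds form in this step: C7-O4, C1-O4 and H4-O8. Two break: O4-H4 and O4-O10. As drawn, O4 ends up bridging C7 and C1, and H4 ends up on O8.

The forecaster reasoned that the whole event would run through one transition state with no intermediate. It reasoned that the two carbon-oxygen bonds would appear together, because C1 and C7 each carry one methyl group. The forecaster judged that the transition state would be early, with the oxygen-oxygen bond only moderately stretched and both carbon-oxygen bonds still long. A strongly exothermic step should go with that. The forecaster reasoned that the chlorine would weaken the oxygen-oxygen bond and that the methyl groups would make the double bond more nucleophilic. Both effects should lower the barrier.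

On to the path itself. Unless something else is named, barriers are counted from the complex of the two partners and given in electronic energy, in the gas phase, at B3LYP-D3(BJ)/def2-SVP. By bond order is meant the Wiberg bond order in the IAO basis.

Where does the transition state lie? The transition state lies at 36% of the stretch of the path in which the bonds change.

At that saddle point, watch everything around O4 and H4. 36% of the way along the stretch of the path in which the bonds change, the electronic energy at B3LYP-D3(BJ)/def2-SVP in the gas phase lies 15.8 kcal/mol above the complex of the two partners; C7-O4 measures 2.09 Å (bond order 0.28), C1-O4 measures 2.13 Å (0.27), H4-O8 measures 1.64 Å (0.15), O4-H4 measures 1.01 Å (0.72), O4-O10 measures 1.81 Å (0.53).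

Two heights to note for this saddle point. The calculation gives a barrier of 24.2 kcal/mol above the complex of the two partners, in electronic energy at ωB97M-V/def2-TZVP//B3LYP-D3(BJ)/def2-SVP in the gas phase. On the path's own profile the climb comes out as a barrier of 15.8 kcal/mol above the complex of the two partners, in electronic energy at B3LYP-D3(BJ)/def2-SVP in the gas phase. The blind forecast of 14.0 kcal/mol for the barrier in electronic energy above the complex of the two partners at B3LYP-D3(BJ)/def2-SVP in the gas phase lies 1.8 kcal/mol under the calculated value and counts as a hit.

In bond terms, the blind forecast that the transition state would be early holds: at the transition state the several forming and breaking bonds stand, on average, at 25% of their change in bond order; under 40% counts as early and over 60% as late, so it is early; the per cent of the stretch measures something else, the place on the way. The blind forecast that the path would run in one stage holds: the path runs in one stage.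

Do the two carbon-oxygen bonds change together or one after the other? The forecast that the two bonds would change together along the path holds: along the path C7-O4 and C1-O4 change together. In numbers, C7-O4 is half changed at 53% of the stretch of the path in which the bonds change, and C1-O4 is half changed at 55% of that stretch.

And where does H4-O8 stand against those two? Along the path H4-O8 lags behind C7-O4, and along the path C1-O4 changes before H4-O8. For the hydrogen itself, along the path H4-O8 and O4-H4 change together. Here H4-O8 is half changed at 84% of the stretch of the path in which the bonds change, and O4-H4 is half changed at 85% of that stretch. For O4-O10, O4-O10 is half changed at 40% of that stretch.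

Then H4 and O10 are the atoms to watch. 99% of the way along the stretch of the path in which the bonds change, the electronic energy at B3LYP-D3(BJ)/def2-SVP in the gas phase lies 33.8 kcal/mol below the complex of the two partners; C7-O4 measures 1.55 Å (bond order 0.86), C1-O4 measures 1.59 Å (0.84), H4-O8 measures 1.03 Å (0.67), O4-H4 measures 1.57 Å (0.18), O4-O10 measures 2.32 Å (0.02).

From the point at 99% of that stretch the energy has 24.6 kcal/mol yet to fall to the minimum at the product end of the path. The whole step shows a reaction energy that comes to -58.4 kcal/mol between the minima at the two ends of the path, in electronic energy at B3LYP-D3(BJ)/def2-SVP in the gas phase.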